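`Br[C:1]([CH:2]=[CH2:4])=[CH2:9].C[C:3]#[C:5]C#N>>C[C:3]1=[C:5](C#N)[CH2:4][CH:2]=[C:1](Br)[CH2:9]1`

`CC[C:1]([CH:2]=[CH2:4])=[CH2:9].C[C:3]#[C:5]C#N>>CC[C:1]1=[CH:2][CH2:4][C:5](C#N)=[C:3](C)[CH2:9]1`

The two reactions drawn here belong to one class: read from left to right, each is a Diels-Alder reaction with an alkyne as the dienophile.

One group is swapped between the two drawings: the bromo member has a bromine atom on C1 of the diene, and the ethyl member has an ethyl group on that same carbon. Everything else is shared. The diene is a four-carbon chain, C9, C1, C2, C4, with double bonds at C1-C9 and C4-C2, so C1 is one of its two inner carbons. The partner in both members is an alkyne with a methyl group on C3 and a cyano group on C5. In both reactions two new bonds form, C4-C5 and C9-C3, joining the two ends of the diene to the two alkyne carbons. C1-C9 drops to a single bond, C4-C2 drops to a single bond, C2-C1 rises to a double bond, and C5-C3 drops to a double bond. The changed group sits on an atom that takes up neither new bond, directly next to C9, which does. Each product is a six-membered ring with double bonds at C2-C1 and C5-C3 and methylene carbons at C4 and C9; the bromine atom or ethyl group stays on C1.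

No lower barrier is named where the two lie within 1.0 kcal/mol; the kind of energy and the level stay the same throughout: electronic energy, at B3LYP-D3(BJ)/def2-SVP; both members' barriers are counted from the separated molecules; no structure is optimised anew in the solvent model: the geometries are the gas-phase ones.

In the gas phase the barrier is 17.2 kcal/mol for the bromo member and 16.5 kcal/mol for the ethyl member; at 0.7 kcal/mol apart the two are too close to call.

The barriers in a conductor-like polarizable continuum model of acetonitrile are 17.1 kcal/mol for the bromo member and 16.0 kcal/mol for the ethyl member; the ethyl member's is the lower by 1.1 kcal/mol.

From the gas phase to the conductor-like model of acetonitrile the bromo member's barrier moves by -0.1 kcal/mol and the ethyl member's by -0.5 kcal/mol: the gap (the ethyl member's barrier less the bromo member's) goes from -0.7 kcal/mol to -1.1 kcal/mol and so moves by 0.4 kcal/mol.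

With 195 pairs of 214 reactions of this class counted, the sizes of the moves have these medians: 0.7 kcal/mol for a barrier, 0.5 kcal/mol for a gap; for eight of ten gaps the move is 0.9 kcal/mol or less; taken over the 122 pairs whose gap is called in the gas phase: the same order in the conductor-like model of acetonitrile in 108, the other order in none, too close to call in 14; this pair is one of those counted.

As for a further pair of this class, the gap in the conductor-like model of acetonitrile is estimated as the gap in the gas phase, plus or minus 0.9 kcal/mol in eight cases of ten; a barrier by itself moves by 0.7 kcal/mol in the median, more than a gap (0.5 kcal/mol) but less than twice as far; these numbers are on the change of medium alone, not on how true the continuum model is.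

This pair's gap moves by 0.4 kcal/mol, within the allowance of 0.9 kcal/mol; in the gas phase the two are too close to call; in the conductor-like model of acetonitrile the ethyl member has the lower barrier.

How often such an estimate holds was counted on some computed cases of the class; for further cases it may hold less often.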